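`[CH3:8][OH:9].C/[CH:3]=[N:2]/c1ccc(OC(F)(F)F)cc1`

The bonds to be made and broken, H8-C3, H9-N2, H8-C8 and O9-H9, all lie between a hydrogen, numbered after the atom it starts on, and a named atom of this drawing: `[CH3:8][OH:9].C/[CH:3]=[N:2]/c1ccc(OC(F)(F)F)cc1>>[CH2:8]=[O:9].C[CH2:3][NH:2]c1ccc(OC(F)(F)F)cc1`. The step drawn here, read from left to right, is an uncatalysed transfer of two hydrogens from an alcohol to an imine.

What are the two molecules on the left? The alcohol is methanol, a single carbon, C8, joined to O9. C8 carries three hydrogens, and H8 is one of them. O9 carries one hydrogen, H9. The imine has a double bond between C3 and N2. C3 carries a methyl group and one hydrogen. N2 carries a benzene ring, and that ring holds a trifluoromethoxy group para to N2.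

Where does each of the two transferred hydrogens end up? H8 is bonded to C8 on the left of the arrow and to C3 on the right: H8-C8 breaks and H8-C3 forms. H9 is bonded to O9 on the left and to N2 on the right: O9-H9 breaks and H9-N2 forms.

What becomes of the bonds between the heavier atoms? C8-O9 rises to a double bond. C3-N2 drops to a single bond. The products hold no bond between C8 or O9 and C3 or N2.

Which parts stand outside the change? The methyl group on C3, the hydrogen already on C3, the two remaining hydrogens on C8, the benzene ring and its trifluoromethoxy group appear on both sides of the arrow with their bonds as drawn.

What is new on the right? Formaldehyde, with its carbon-oxygen double bond, and a secondary amine, whose nitrogen now bears an ethyl group, the benzene ring and a hydrogen.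

Both barriers count from the separated molecules, at B3LYP-D3(BJ)/def2-SVP in the gas phase, with geometries and harmonic frequencies of that level; in this class two molecules meet at the saddle point. Vibrations keep half a quantum each even at absolute zero: the zero-point energy; its change on the way to the saddle point goes into the barrier. A correction of -1.2 kcal/mol leads from 18.5 kcal/mol in electronic energy to 17.3 kcal/mol with zero-point energy. In the 76 reactions counted for this class the median correction is -1.3 kcal/mol, four in five from -2.0 kcal/mol to -0.7 kcal/mol. Among these reactions a correction of -1.3 kcal/mol brought the electronic barrier to the one with zero-point energy, within a margin of 0.7 kcal/mol, in at least four cases in five. What the median correction gives here, 17.2 kcal/mol, misses the computed 17.3 kcal/mol by 0.1 kcal/mol: inside the margin. B3LYP-D3(BJ)/def2-SVP puts this step's electronic barrier too low: on the same geometries ωB97M-V/def2-TZVP gives 29.8 kcal/mol.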